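`CCC(=O)[C:4]1=[C:6](C(F)(F)F)[N:2](C)[C:8](=[O:9])[C:7]1=O>>CCC(=O)[C:4](/[C:6](C(F)(F)F)=[N:2]/C)=[C:7]=O.[C-:8]#[O+:9]`

`CC(=O)N(C)[C:4]1=[C:6](C(F)(F)F)[N:2](C)[C:8](=[O:9])[C:7]1=O>>CC(=O)N(C)[C:4](/[C:6](C(F)(F)F)=[N:2]/C)=[C:7]=O.[C-:8]#[O+:9]`

The two reactions drawn here belong to one class: read from left to right, each is a loss of carbon monoxide from a pyrrole-2,3-dione to an imidoylketene.

What stays the same in both reactions is the core: a five-membered ring of C4, C6, N2, C8 and C7. N2 carries a methyl group, C6 a trifluoromethyl group and C7 a ketone oxygen, while C8 is the amide carbonyl carbon with O9 on it. C4 and C6 share the ring's double bond. Two bonds break, N2-C8 and C8-C7. That takes C8 out of the ring with O9 still on it, and carbon monoxide is one product in both reactions. No new bond forms between atoms that were apart. In the rest of the drawing, N2-C6 rises to a double bond, C7-C4 rises to a double bond, C8-O9 rises to a triple bond, and C4-C6 drops to a single bond. The other product is an open chain with a ketene at C4 and C7 and an imine at C6 and N2, the methyl group still on N2 and the trifluoromethyl group still on C6.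

The one group that is changed sits on C4. In the propanoyl member, C4 carries a three-carbon acyl chain, bonded through its carbonyl carbon. In the acetyl(methyl)amino member, C4 carries a nitrogen that bears a methyl group and an acetyl group. C4 is an end of neither bond that breaks, but it is bonded to C7, which is an end of C8-C7, and both of its ring bonds change order. The group stays on C4 in the product.

Gaps of 1.0 kcal/mol or less are left uncalled; a barrier means, for both members, the height above the reactant at its lowest located minimum; both kinds of energy are computed on one set of geometries, optimised at B3LYP-D3(BJ)/def2-SVP, with the harmonic frequencies from there; the numbers compared are barriers at B3LYP-D3(BJ)/def2-SVP in the gas phase; zero-point-corrected means that the zero-point energy of the harmonic vibrations is added to the electronic energy.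

In electronic energy the calculation gives 43.9 kcal/mol for the propanoyl member and 49.8 kcal/mol for the acetyl(methyl)amino member: the two lie 5.9 kcal/mol apart, and the propanoyl member has the lower barrier.

In the zero-point-corrected energy one finds a barrier of 40.7 kcal/mol for the propanoyl member and of 46.2 kcal/mol for the acetyl(methyl)amino member; the propanoyl member's is the lower by 5.5 kcal/mol.

The barriers move by -3.2 kcal/mol for the propanoyl member and by -3.6 kcal/mol for the acetyl(methyl)amino member between electronic energy and the zero-point-corrected energy; with its sign, as the acetyl(methyl)amino member's barrier less the propanoyl member's, the gap reads +5.9 kcal/mol and then +5.5 kcal/mol: a move of 0.4 kcal/mol.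

Across 202 counted pairs of 139 reactions in this class, by size, the median move is 3.4 kcal/mol for a barrier and 0.1 kcal/mol for a gap, and eight gaps of ten move by 0.2 kcal/mol or less; among the 139 pairs with a called gap in electronic energy the order is the same in the zero-point-corrected energy for 138, the other way round for none and too close to call for 1; this pair is among those counted.

As for a further pair of this class, the gap in electronic energy carries over to the zero-point-corrected energy as it is, within 0.2 kcal/mol in eight cases of ten; a barrier by itself moves by 3.4 kcal/mol in the median, at least twice as far as a gap (0.1 kcal/mol); what is counted is what the change of the kind of energy does to a pair's gap, not the error of the harmonic treatment.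

With 0.4 kcal/mol, the move of this pair's gap lies beyond the allowance of 0.2 kcal/mol; and the order stands: the lower barrier is the propanoyl member's in electronic energy and in the zero-point-corrected energy.

How often such an estimate holds was counted on some computed cases of the class; for further cases it may hold less often.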